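How high is the barrier of this step, and which of the numbers quoted for one saddle point should I take?

Let us begin with the drawing, `Br[C:2]1=[CH:3][C@H:4]2O[C@@H:1]1[CH:8]=[CH:5]2>>Br[c:2]1[cH:3][cH:4]o[cH:1]1.[CH:5]#[CH:8]`. Bromine sits on C2, which carries a double bond to C3 and a single bond to the bridgehead C1. An oxygen links the bridgeheads C1 and C4, and a second bridge runs from C4 through C5 and C8 back to C1, with a double bond between C5 and C8. C4-C5 and C1-C8 break, which frees C5 and C8 as one small molecule. C4-C3 and C2-C1 rise to double bonds, C3-C2 drops to a single bond, and C8-C5 rises to a triple bond. As drawn, from left to right, this step is a retro-Diels-Alder loss of an alkyne from a 7-oxanorbornadiene to a furan.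

What should all this cost, judged from the structures alone? The forecaster reasoned that losing two carbon-carbon single bonds should cost energy. It expected the new furan ring to repay part of that cost. The forecaster expected the products to lie above the reactant in energy. It reasoned that the furan ring building up along the path should keep the barrier under that of the all-carbon analogue.

Now to your question. One saddle point can carry several correct numbers, and each needs its terms stated. Unless something else is named, an energy here is an electronic energy at ωB97M-V/def2-TZVP on geometries from B3LYP-D3(BJ)/def2-SVP in the gas phase, and a barrier is counted from the reactant at its lowest located minimum. For this saddle point the calculation gives a barrier in electronic energy above the reactant at its lowest located minimum at ωB97M-V/def2-TZVP//B3LYP-D3(BJ)/def2-SVP in the gas phase that comes to 42.0 kcal/mol. The blind forecast of 32.0 kcal/mol for the barrier in electronic energy above the reactant at its lowest located minimum at ωB97M-V/def2-TZVP//B3LYP-D3(BJ)/def2-SVP in the gas phase came out 10.0 kcal/mol too low.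

Now keep those geometries and change only the level. The barrier in electronic energy above the reactant at its lowest located minimum in the gas phase, always with the saddle point and the minima on both sides as optimised at B3LYP-D3(BJ)/def2-SVP, comes to 37.3 kcal/mol at B3LYP-D3(BJ)/def2-SVP, 35.6 kcal/mol at B3LYP-D3(BJ)/def2-TZVP, 42.9 kcal/mol at PBE0-D3(BJ)/def2-SVP, 43.9 kcal/mol at ωB97X-D/def2-SVP and 42.0 kcal/mol at ωB97M-V/def2-TZVP. Take the geometry's own level as the reference. Within one functional, set against B3LYP-D3(BJ)/def2-SVP, B3LYP-D3(BJ)/def2-TZVP//B3LYP-D3(BJ)/def2-SVP lowers the barrier, counted from the reactant at its lowest located minimum, by 1.7 kcal/mol, both in electronic energy in the gas phase. Two other functionals come next, on the same basis set. Set against B3LYP-D3(BJ)/def2-SVP, PBE0-D3(BJ)/def2-SVP//B3LYP-D3(BJ)/def2-SVP raises the barrier, counted from the reactant at its lowest located minimum, by 5.6 kcal/mol, both in electronic energy in the gas phase. Set against B3LYP-D3(BJ)/def2-SVP, ωB97X-D/def2-SVP//B3LYP-D3(BJ)/def2-SVP raises the barrier, counted from the reactant at its lowest located minimum, by 6.6 kcal/mol, both in electronic energy in the gas phase.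

Four continuum treatments of solvent remain. Going from the gas phase to a conductor-like polarizable continuum model of acetonitrile at B3LYP-D3(BJ)/def2-SVP, in electronic energy, moves the barrier, counted from the reactant at its lowest located minimum, by 0.0 kcal/mol, which counts as about the same, and going from the gas phase to a conductor-like polarizable continuum model of toluene at B3LYP-D3(BJ)/def2-SVP, in electronic energy, moves the barrier, counted from the reactant at its lowest located minimum, by 0.0 kcal/mol, which counts as about the same. Going from the gas phase to the SMD (solvation model based on density) continuum model of acetonitrile at B3LYP-D3(BJ)/def2-SVP, in electronic energy, raises the barrier, counted from the reactant at its lowest located minimum, by 1.2 kcal/mol, and going from the gas phase to the SMD (solvation model based on density) continuum model of toluene at B3LYP-D3(BJ)/def2-SVP, in electronic energy, raises the barrier, counted from the reactant at its lowest located minimum, by 1.6 kcal/mol.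

Then there is the place where the step leads. The step ends on a 14.7 kcal/mol reaction energy in electronic energy between the minima at the two ends of the path at ωB97M-V/def2-TZVP//B3LYP-D3(BJ)/def2-SVP in the gas phase. The geometry's own level records a 12.4 kcal/mol reaction energy in electronic energy between the minima at the two ends of the path at B3LYP-D3(BJ)/def2-SVP in the gas phase. The step also carries a 16.8 kcal/mol reaction energy in electronic energy between the separate, relaxed molecules of the two sides at ωB97M-V/def2-TZVP//B3LYP-D3(BJ)/def2-SVP in the gas phase. The blind forecast of 8.0 kcal/mol for the reaction energy in electronic energy between the separate, relaxed molecules of the two sides at ωB97M-V/def2-TZVP//B3LYP-D3(BJ)/def2-SVP in the gas phase came out 8.8 kcal/mol too low.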